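`O=[S@:4](c1c(F)c(F)c(F)c(F)c1F)[O:6][CH2:3][CH:7]=[CH2:1]`

Two bonds to settle: C1-S4 has to form and C3-O6 has to break, in the step `O=[S@:4](c1c(F)c(F)c(F)c(F)c1F)[O:6][CH2:3][CH:7]=[CH2:1]>>O=[S@@:4](c1c(F)c(F)c(F)c(F)c1F)([CH2:1][CH:7]=[CH2:3])=[O:6]`. As drawn, from left to right, this step is a [2,3] rearrangement of an allyl sulfinate to an allyl sulfone.

I take the reactant atom by atom. S4 carries three groups: the pentafluorophenyl ring, a terminal oxygen and O6. O6 is bonded to the methylene carbon C3. C3 is bonded to C7, and C7 is double-bonded to the terminal carbon C1. Now the product. C1 is bonded to S4, and the chain runs from S4 through C1 and C7 to C3, which is now a terminal methylene. O6 is a second doubly bonded oxygen on S4. The drawing demands more than the two bonds I began with. C1-C7 drops to a single bond. C7-C3 rises to a double bond. O6-S4 rises to a double bond. The atoms to keep in view are S4, O6, C3, C7 and C1. In the calculation they form a ring of five atoms at the transition state.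

I fix the terms now: what follows is electronic energy at B3LYP-D3(BJ)/def2-SVP in the gas phase wherever nothing else is named, with each barrier counted from the minimum at the reactant end of the path. By bond order is meant the Wiberg bond order in the IAO basis, by charge the IAO charge.

I begin the path with C3-O6 and C1-S4. At 26% of the stretch of the path in which the bonds change the electronic energy at B3LYP-D3(BJ)/def2-SVP in the gas phase is 31.4 kcal/mol above the minimum at the reactant end of the path, with C1-S4 at 2.61 Å (bond order 0.13), C3-O6 at 1.91 Å (0.54).

Where does the transition state lie? The transition state comes at 38% of the stretch of the path in which the bonds change.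

How high is the climb to it? The calculation gives a barrier in electronic energy above the minimum at the reactant end of the path at B3LYP-D3(BJ)/def2-SVP in the gas phase that comes to 33.3 kcal/mol. Next to it stands a barrier in electronic energy above the minimum at the reactant end of the path at ωB97M-V/def2-TZVP//B3LYP-D3(BJ)/def2-SVP in the gas phase that comes to 34.1 kcal/mol.

Which of C3-O6 and C1-S4 has come further at that point? At the transition state, C3-O6 is further along than C1-S4.

How much of the change in bond order is done there? The two forming and breaking bonds have made 46% of their change in bond order at the transition state, on average: by that measure (under 40% early, over 60% late) it is central; where it lies on the way, in per cent of the stretch, is another measure.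

Do the two bonds change together or one after the other? Along the path C1-S4 lags behind C3-O6.

At what point is each of them half changed? C3-O6 is half changed at 29% of the stretch of the path in which the bonds change, and C1-S4 is half changed at 58% of that stretch.

I note the profile as well. The path has a single stage.

I stay with C1-S4 and C3-O6. At 75% of the stretch of the path in which the bonds change the electronic energy at B3LYP-D3(BJ)/def2-SVP in the gas phase is 23.5 kcal/mol above the minimum at the reactant end of the path, with C1-S4 at 2.21 Å (bond order 0.50), C3-O6 at 2.50 Å (0.07).

The point at 75% of that stretch is not the path's end: its energy stands 19.5 kcal/mol above the minimum at the product end of the path. The step comes with a reaction energy in electronic energy between the minima at the two ends of the path at B3LYP-D3(BJ)/def2-SVP in the gas phase that comes to 4.0 kcal/mol. Oxidised sulfur needs a larger basis than def2-SVP. With the geometries unchanged, a better level, ωB97M-V/def2-TZVP, gives this step a reaction energy of -10.1 kcal/mol. In electronic energy the step is therefore downhill, not uphill.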